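What happens to the atoms in this step, and how high is its barrier?

Start with the groups that sit on the reacting atoms, all of them visible in the drawing: `[CH3:6][OH:4].c1ccc([C:3](C2CC2)=[O:7])cc1>>[CH2:6]=[O:4].c1ccc([C@H:3](C2CC2)[OH:7])cc1`. As drawn, from left to right, this step is an uncatalysed transfer of two hydrogens from an alcohol to a carbonyl group.

The alcohol is methanol: C6 carries three hydrogens, H6 among them, and is bonded to O4, which carries H4. The carbonyl partner is cyclopropyl phenyl ketone: its carbonyl carbon C3 is double-bonded to O7 and carries a phenyl ring and a three-membered cyclopropyl ring. Two hydrogens pass between the molecules, H6 from carbon to carbon and H4 from oxygen to oxygen. H6-C6 breaks and H6-C3 forms. O4-H4 breaks and H4-O7 forms. C6-O4 rises to a double bond, and C3-O7 drops to a single bond. One product is formaldehyde; the other is a secondary alcohol whose C3, now a stereocentre, bears the former H6 and the hydroxyl group of O7.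

B3LYP-D3(BJ)/def2-SVP, gas phase, for energies, geometries and harmonic frequencies alike; in this class two molecules meet at the saddle point, and both barriers count from the separated molecules. To the electronic barrier is added the change in zero-point energy, the energy that a molecule's vibrations keep even at absolute zero. With zero-point energy the barrier of this step reads 22.6 kcal/mol, in electronic energy 25.3 kcal/mol: they differ by the correction, -2.7 kcal/mol. 131 steps counted for the class: a median correction of -2.4 kcal/mol, four in five between -2.9 kcal/mol and -2.0 kcal/mol; this step's correction lies inside that range. To estimate a further step of this class, take 2.4 kcal/mol off its electronic barrier and expect to be within 0.5 kcal/mol, as for at least four in five counted steps. What the median correction gives here, 22.9 kcal/mol, misses the computed 22.6 kcal/mol by 0.3 kcal/mol: inside the margin. This step's electronic barrier is better taken from ωB97M-V/def2-TZVP, which on the same geometries gives 34.0 kcal/mol.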